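`CS[C:4](=[S:5])[O:2][CH2:8][CH2:7]C(C)(C)C`

Look at the carbons that react, and you can read their groups straight off the drawing: C7 carries a tert-butyl group and H7, C8 is a methylene joined to O2, and C4 carries a methylthio group and the thione sulfur S5. Here is the whole step: `CS[C:4](=[S:5])[O:2][CH2:8][CH2:7]C(C)(C)C>>CS[C:4]([SH:5])=[O:2].CC(C)(C)[CH:7]=[CH2:8]`. The step drawn here, read from left to right, is a Chugaev elimination.

What is the molecule on the left? You are looking at `CS[C:4](=[S:5])[O:2][CH2:8][CH2:7]C(C)(C)C`, a xanthate ester in which O2 ties C4 to the chain of C8, C7 and the tert-butyl group. And what stands on the right? You find two molecules. One is `CS[C:4](=[O:2])[SH:5]`, a dithiocarbonate with a carbonyl at C4 and a thiol group at S5. The other is `[CH2:8]=[CH:7]C(C)(C)C`, an alkene with the tert-butyl group on C7 and a methylene end at C8.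

Which bonds differ between the two sides? H7 passes from C7 to S5: H7-S5 forms and H7-C7 breaks. C8-O2 breaks as well. C7-C8 rises to a double bond. O2-C4 rises to a double bond. C4-S5 drops to a single bond.

By reaction energy is meant the difference between the separate, relaxed molecules of the two sides; the comparison is of electronic energies in the gas phase; the geometries come from B3LYP-D3(BJ)/def2-SVP and stay the same at both levels. This step's reaction energy is 16.5 kcal/mol at B3LYP-D3(BJ)/def2-SVP and 10.3 kcal/mol at B3LYP-D3(BJ)/def2-TZVP; the shift is -6.2 kcal/mol. Among the 148 steps counted for this class, the median shift is -5.9 kcal/mol, with eight of ten between -7.3 kcal/mol and -5.0 kcal/mol; this step, one of those counted, lies inside that span. With a further step of this class in hand, take 5.9 kcal/mol off its reaction energy at B3LYP-D3(BJ)/def2-SVP to estimate the one at B3LYP-D3(BJ)/def2-TZVP, with a margin of 1.4 kcal/mol, that span's farthest reach from its median; the margin tells how well the one level can stand in for the other in this class, not how accurate either is. Worked on this step, 16.5 kcal/mol less 5.9 kcal/mol makes 10.6 kcal/mol; the calculation at B3LYP-D3(BJ)/def2-TZVP has 10.3 kcal/mol, a gap of 0.3 kcal/mol, inside the margin.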